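Question: for `[CH2:3]=[CH:2][CH:9]=[O:5].CO[C:1]1=[CH:4]CCCC1>>CO[C@@:1]12CCCC[C@@H:4]1[CH2:3][CH:2]=[CH:9][O:5]2`, how high is the barrier at each level of theory applied to one set of optimised structures?

The ring of atoms in which the bonds change has six members at the saddle point: C3, C2, C9, O5, C1 and C4. The two reactants are `[CH2:3]=[CH:2][CH:9]=[O:5]` and `CO[C:1]1=[CH:4]CCCC1`. Reading the drawn structures, C3-C4 forms and O5-C1 forms. C3-C2, C9-O5 and C4-C1 each drop to a single bond, and C2-C9 rises to a double bond. The product is `CO[C@@:1]12CCCC[C@@H:4]1[CH2:3][CH:2]=[CH:9][O:5]2`, in which C1 carries both the methoxy group and O5. As drawn, from left to right, this step is a hetero-Diels-Alder reaction of a heterodiene with an alkene. The ring that holds the reacting double bond sits under the diene's two inner atoms, and the group on that ring's reacting carbon points away from them.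

The saddle point and the minima on both sides were optimised at B3LYP-D3(BJ)/def2-SVP in the gas phase, and each other level is a single point on those geometries. How high is the barrier on these structures, and what reaction energy goes with it? How far does each single point lie from the geometry's own level?

Unless something else is named, an energy here is an electronic energy at B3LYP-D3(BJ)/def2-SVP in the gas phase and a barrier is counted from the separated molecules. The step has a barrier of 12.1 kcal/mol at B3LYP-D3(BJ)/def2-SVP in the gas phase, in electronic energy, above the separated molecules. From one side of the step to the other, the calculation gives a reaction energy of -35.5 kcal/mol at B3LYP-D3(BJ)/def2-SVP in the gas phase, in electronic energy, between the separate, relaxed molecules of the two sides.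

What do the single points give, taking one functional after another? The first of them yields a barrier of 17.3 kcal/mol at M06-2X/6-311+G(d,p)//B3LYP-D3(BJ)/def2-SVP in the gas phase, in electronic energy, above the separated molecules, and beside it stands a reaction energy of -37.2 kcal/mol at M06-2X/6-311+G(d,p)//B3LYP-D3(BJ)/def2-SVP in the gas phase, in electronic energy, between the separate, relaxed molecules of the two sides. With B3LYP-D3(BJ)/def2-SVP as the reference, M06-2X/6-311+G(d,p)//B3LYP-D3(BJ)/def2-SVP gives a barrier, counted from the separated molecules, that is 5.2 kcal/mol higher, in electronic energy in the gas phase.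

Next comes the second basis set with that same functional, where the calculation has a barrier of 19.3 kcal/mol at M06-2X/def2-TZVP//B3LYP-D3(BJ)/def2-SVP in the gas phase, in electronic energy, above the separated molecules and a reaction energy of -35.9 kcal/mol at M06-2X/def2-TZVP//B3LYP-D3(BJ)/def2-SVP in the gas phase, in electronic energy, between the separate, relaxed molecules of the two sides. With B3LYP-D3(BJ)/def2-SVP as the reference, M06-2X/def2-TZVP//B3LYP-D3(BJ)/def2-SVP gives a barrier, counted from the separated molecules, that is 7.2 kcal/mol higher, in electronic energy in the gas phase.

A different functional stands in the third single point, which returns a barrier of 14.8 kcal/mol at PBE0-D3(BJ)/def2-TZVP//B3LYP-D3(BJ)/def2-SVP in the gas phase, in electronic energy, above the separated molecules and a reaction energy of -36.9 kcal/mol at PBE0-D3(BJ)/def2-TZVP//B3LYP-D3(BJ)/def2-SVP in the gas phase, in electronic energy, between the separate, relaxed molecules of the two sides. With B3LYP-D3(BJ)/def2-SVP as the reference, PBE0-D3(BJ)/def2-TZVP//B3LYP-D3(BJ)/def2-SVP gives a barrier, counted from the separated molecules, that is 2.7 kcal/mol higher, in electronic energy in the gas phase.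

The remaining functional appears with two basis sets. With the first of these, the step carries a barrier of 18.2 kcal/mol at ωB97X-D/6-311+G(d,p)//B3LYP-D3(BJ)/def2-SVP in the gas phase, in electronic energy, above the separated molecules and a reaction energy of -34.5 kcal/mol at ωB97X-D/6-311+G(d,p)//B3LYP-D3(BJ)/def2-SVP in the gas phase, in electronic energy, between the separate, relaxed molecules of the two sides. With B3LYP-D3(BJ)/def2-SVP as the reference, ωB97X-D/6-311+G(d,p)//B3LYP-D3(BJ)/def2-SVP gives a barrier, counted from the separated molecules, that is 6.1 kcal/mol higher, in electronic energy in the gas phase.

With the second, the computed values are a barrier of 20.1 kcal/mol at ωB97X-D/def2-TZVP//B3LYP-D3(BJ)/def2-SVP in the gas phase, in electronic energy, above the separated molecules and a reaction energy of -33.2 kcal/mol at ωB97X-D/def2-TZVP//B3LYP-D3(BJ)/def2-SVP in the gas phase, in electronic energy, between the separate, relaxed molecules of the two sides. With B3LYP-D3(BJ)/def2-SVP as the reference, ωB97X-D/def2-TZVP//B3LYP-D3(BJ)/def2-SVP gives a barrier, counted from the separated molecules, that is 8.0 kcal/mol higher, in electronic energy in the gas phase.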